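Which bonds have to be made and broken in `CC(=O)N(C)c1cccc[c:2]1[N+:6]#[C-:5]>>CC(=O)N(C)c1cccc[c:2]1[C:5]#[N:6]`? As drawn, from left to right, this step is a rearrangement of an isocyanide to a nitrile. C2-C5 forms and C2-N6 breaks, and ring carbon C2 is the atom common to both bonds.

What is the molecule on the left? It is a benzene ring with substituents on two neighbouring carbons. C2 bears the isocyano group, attached through N6, which carries a formal positive charge. A triple bond joins N6 to the terminal atom C5, which carries a formal negative charge. The ring carbon next to C2 bears an amide nitrogen, and this nitrogen also carries a methyl group and an acetyl group.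

What is the molecule on the right? C2 bears the cyano group, attached through C5. A triple bond joins C5 to the terminal atom N6, and neither atom carries a formal charge.

What surrounds the reacting atoms? C2 has two ring neighbours: one bears the amide nitrogen and the other a hydrogen. On the left, C5 has one bonded partner, N6, and N6 has two, C2 and C5. On the right, C5 has two bonded partners, C2 and N6, and N6 has one, C5.

The geometries come from B3LYP-D3(BJ)/def2-SVP and stay the same at both levels; electronic energies in the gas phase are used throughout; reaction energies are differences between the reactant and the product, each at its lowest located minimum.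

At B3LYP-D3(BJ)/def2-SVP this step's reaction energy is -19.1 kcal/mol; at B3LYP-D3(BJ)/def2-TZVP it is -20.8 kcal/mol: a shift of -1.7 kcal/mol.

Within the class, over 192 counted steps, shifts run from -1.7 kcal/mol to -1.3 kcal/mol in eight cases of ten, with a median of -1.6 kcal/mol; among those counted, this step lies at the lower end of that span.

As to a further step of the class, the reaction energy at B3LYP-D3(BJ)/def2-TZVP is estimated as the one at B3LYP-D3(BJ)/def2-SVP less 1.6 kcal/mol, allowing 0.3 kcal/mol, that span's farthest reach from its median; that margin is on the change of level alone.

This step by the rule: -19.1 kcal/mol less 1.6 kcal/mol comes to -20.7 kcal/mol, where B3LYP-D3(BJ)/def2-TZVP gives -20.8 kcal/mol, a gap of 0.1 kcal/mol, inside the margin.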